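`C[C:7](=[CH2:4])[N-:6][N+:8]#[C:2]C`

Methyl groups sit on C2 and on C7, and C4 is a methylene end, in the reaction as drawn: `C[C:7](=[CH2:4])[N-:6][N+:8]#[C:2]C>>C[C:7]1=[N:6][N:8]=[C:2](C)[CH2:4]1`. As drawn, from left to right, this step is a 1,5-electrocyclisation of an N-vinyl nitrile imine. The reactant, `[CH2:4]=[C:7](C)[N-:6][N+:8]#[C:2]C`, is an open chain running from the methylene end C4 through C7, N6 and N8 to C2, with a formal negative charge on N6 and a formal positive charge on N8. The product, `C[C:7]1=[N:6][N:8]=[C:2](C)[CH2:4]1`, is a five-membered ring with two adjacent nitrogen atoms and no formal charges. One bond forms, C2-C4, and it joins the two ends of the chain. No bond breaks. C7-C4 drops to a single bond, and N6-C7 rises to a double bond. C2-N8, drawn triple in the reactant, stands double in the product. The new bond places the methylene carbon C4 between C2 and C7, the two carbons that bear the methyl groups. Everything here is at B3LYP-D3(BJ)/def2-SVP in the gas phase, the geometries and harmonic frequencies too; both reaction energies are taken between the reactant and the product, each at its lowest located minimum, the reactant side's energy being taken off the product side's; in this class one molecule becomes another. This step's reaction energy: -39.9 kcal/mol in electronic energy, -38.5 kcal/mol with zero-point energy; the correction is +1.4 kcal/mol. The correction is a change in zero-point energy, the energy that every vibration keeps even at absolute zero: no molecule is gained or lost here, so the correction reflects stiffer or softer vibrations, not more or fewer of them. Over all 14,077 computed steps in which one molecule becomes another, whatever their class, none larger than 26 non-hydrogen atoms, the corrections have their median at 0.0 kcal/mol; -0.9 kcal/mol to +1.8 kcal/mol holds four in five; a step of an unknown class can go by its electronic reaction energy alone, give or take 1.8 kcal/mol. For the 133 steps counted in this class alone the correction has a median of +1.5 kcal/mol and spans +1.2 kcal/mol to +1.7 kcal/mol in four cases of five; this step's own correction lies inside that range. On a further step of the class the estimate of the reaction energy with zero-point energy is its electronic reaction energy plus 1.5 kcal/mol, give or take 0.3 kcal/mol, as far as that range reaches from the median; a margin here is on the correction alone, not on the reaction energy's own accuracy. Worked on this step, the rule by the count of molecules keeps -39.9 kcal/mol; computed: -38.5 kcal/mol; 1.4 kcal/mol apart, inside the count's margin of 1.8 kcal/mol. The class's rule, worked likewise: -39.9 kcal/mol plus 1.5 kcal/mol gives -38.4 kcal/mol, 0.1 kcal/mol from the computed -38.5 kcal/mol, inside the class's margin of 0.3 kcal/mol; the nearer estimate is the class's. On the same geometries the more reliable ωB97M-V/def2-TZVP gives this step an electronic reaction energy of -50.8 kcal/mol.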